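What did the forecaster have to go on? It saw the reactant `[H]/N=[C:7]1/[CH2:6][C@H:8]1CC`, the product `[H]/N=[CH:7]/[C:8](CC)=[CH2:6]`, the list of bonds that change, and the level and medium of the calculation. It saw no energy, no length and no bond order.

What do the drawn structures say? In the reactant C6, C7 and C8 make up a three-membered ring. C7 carries the double bond to nitrogen, and C8 carries the ethyl group and H8. In the product the ring is open. C7-H8 forms and C8-H8 breaks. C7-C6 breaks, and C8-C6 rises to a double bond, with C6 as a methylene end. The reacting atoms H8, C8, C6 and C7 form a ring of four atoms at the transition state.

How did the forecaster reason toward a barrier? It reasoned that the opening of the small ring and the conjugated product should release energy. The forecaster argued that the hydrogen would have to move between two neighbouring carbons in a tight four-centre arrangement. It thought that a strong bond between two carbons would need much stretching before the hydrogen could bridge. The forecaster judged that the nitrogen would help by taking up electron density from the breaking ring bond, and it expected the ethyl group to do little.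

What did it picture at the saddle point? The forecaster expected the ring bond to be stretched a good deal there, and it expected the hydrogen to sit about in the middle of its transfer. It reasoned that much of the energy release should come only once the hydrogen has moved, so that the transition state should be central.

Where do the atoms stand in the calculated saddle point? The calculation gives C7-H8 at 1.49 Å and C8-H8 at 1.24 Å and C7-C6 at 2.53 Å at the transition state.

How much of each bond is left there? A word on definitions: the charges are IAO charges and the bond orders are of Wiberg's kind, in the IAO basis, at B3LYP-D3(BJ)/def2-SVP on the data set's geometries. The calculation gives C7-H8 with a bond order of 0.34 at the transition state, C8-H8 with a bond order of 0.53 and C7-C6 with a bond order of 0.32. The bond to the methylene end appears as C8-C6 with a bond order of 1.38. On the three forming and breaking bonds as a group: the three forming and breaking bonds have made 45% of their change in bond order on average. On the ring bond and the new bond to hydrogen: C7-C6 is further along than C7-H8 at the transition state.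

How high is the climb? On the convention for the energies: barriers are counted from the reactant as the data set optimised it on its own; unless something else is named they are given in electronic energy, in the gas phase, at B3LYP-D3/TZVP. The RGD1 data set gives the energies, at B3LYP-D3/TZVP; ours, on the set's geometries, are the bond orders and charges, at B3LYP-D3(BJ)/def2-SVP; the set assigned the saddle point to this reaction with a trained classifier, and it reports no path followed from it at a DFT level. The calculation gives a barrier in electronic energy at B3LYP-D3/TZVP in the gas phase (above the reactant as the data set optimised it on its own) that comes to 72.7 kcal/mol. For the two sides it gives a reaction energy of -21.0 kcal/mol in electronic energy at B3LYP-D3/TZVP in the gas phase (between the molecules of the two sides, each as the data set optimised it on its own). The way back has a 93.7 kcal/mol reverse barrier in electronic energy at B3LYP-D3/TZVP in the gas phase (above the product as the data set optimised it on its own).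

What became of the forecast, item by item? On the barrier: the blind forecast of 45.0 kcal/mol for the barrier in electronic energy at B3LYP-D3/TZVP in the gas phase (above the reactant as the data set optimised it on its own) was 27.7 kcal/mol too low. On the breaking bond to hydrogen: the blind forecast of 1.35 Å for C8-H8 at the transition state was 0.11 Å too long, which counts as a hit. On the ring bond: the forecast of 2.05 Å for C7-C6 was 0.48 Å too short. On the place of the saddle point: the blind forecast that the transition state would be central holds: the saddle point is central.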